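Bonds change at a cobalt hydride that holds a terminal alkene side-on, in the step drawn here. `[CoH:3]<-1(<-[C-]#[O+])(<-[CH:1](=[CH2:4]1)Cn1c2ccccc2nc1SCCOc1ccccc1)(<-[C-:6]#[O+])<-[P:2](C)(C)C>>[Co:3]([CH2:4][CH2:1]Cn1c2c(cccc2)nc1SCCOc1ccccc1)(<-[P:2](C)(C)C)(<-[C-:6]#[O+])<-[C-]#[O+]`. C1-H3 forms, and Co3-H3 and Co3-C1 pass into an agostic contact. The step is a hydride shift from cobalt to the inner carbon of a bound alkene. The ligands on Co3 at the start include trimethylphosphine and two carbon monoxide ligands, and the alkene completes the set. Its inner carbon C1 carries a methylene link to a nitrogen of a benzimidazole ring, whose sulfur arm ends in a phenoxy group. Both geometries and energies were computed with OrbMol v2, which is a neural network potential; OrbMol v2 was fitted to ωB97M-V/def2-TZVPD, and a small network trained at that level on like steps corrected geometries and energies alike. On Co3, P2 starts beside H3, and at the end it still stands beside H3. In the drawing of the final form, C4 is bonded to cobalt as an alkyl carbon, and C1 carries the former H3 and the benzimidazolylmethyl group.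

The forecaster saw the structures, the type of step, the method and a remark on the start, but no number. The forecaster read the start as crowded and electron-saturated, with the phosphine enriching the metal and making H3 more hydridic, while the carbon monoxide ligands drew density back and kept the hold on the alkene modest. It reasoned that the alkene had to rotate into line with Co3-H3 first, and it added that cost to a migration it judged cheap for a late metal hydride. It expected some further strain as delivery to C1 brought the benzimidazolylmethyl arm near the phosphine, and it settled on a moderate barrier. It judged the final alkyl unsaturated, perhaps eased by an agostic contact or by a weak touch from the pendant arm. It reasoned that the bonds gained roughly offset the bonds lost together with the lost saturation, leaving the step slightly uphill. For the saddle point it pictured a tight arrangement of Co3, H3, C1 and C4, with H3 still strongly held by cobalt and the hydrogen transfer incomplete.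

The calculation followed the hydrogen from cobalt to C1. All three points were treated as singlets. The energies come first. The scale is gas-phase electronic energy, from the starting form. The hydrogen reaches C1 after a climb of 7.8 kcal/mol to the saddle point. The path was followed from a single starting conformer. Set against that figure, the guess for the barrier, 13.0 kcal/mol, turned out 5.2 kcal/mol too high. Past the top, the complex settles into the final form. The second minimum sits 1.2 kcal/mol below the first, which leaves a return barrier of 9.0 kcal/mol. On the overall energy, the forecast of 2.0 kcal/mol for end minus start proved 3.2 kcal/mol too high.

How far has H3 travelled at the saddle point? C1-H3 goes from 1.66 Å at the top of the barrier to 1.17 Å in the final form. On C1-H3 at the saddle the forecaster named 1.65 Å, which is 0.01 Å too short. How does its bond to cobalt respond along the path? Co3-H3 runs from 1.46 Å in the starting form to 1.49 Å at the top of the barrier and to 1.73 Å in the final form. The guess for Co3-H3 at the transition state, 1.53 Å, ended up 0.04 Å too long. The alkene carbons come next. Co3-C1 moves from 2.05 Å through 2.09 Å at the top of the barrier to 2.20 Å, and Co3-C4 is 2.04 Å at the top of the barrier and 1.94 Å in the final form. C1-C4 is 1.41 Å in the starting form, 1.41 Å at the top of the barrier and 1.50 Å in the final form. The angles at the saddle point complete the picture of the moving hydrogen. At the top of the barrier the angle C4-Co3-H3 comes to 88°, and the angle Co3-H3-C1 is 83° at the top of the barrier. The alkene starts turned across the bond from Co3 to H3 and has not fully lined up at the saddle point. For the carbon monoxide ligand that holds C6, at the top of the barrier Co3-C6 reads 1.76 Å; it is 1.80 Å in the starting form and 1.77 Å in the final form. At the end H3 and C1 are held by Co3 in an agostic contact, which the drawing omits. Zero-point energy is missing from the electronic energies, and a hydrogen moves in this step. Forms with the ligands rearranged were not computed, and no other reactive group of the molecule was examined. The calculation did not choose which carbon ends on cobalt; the drawing set it.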